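Bonds to make and break, by label, in this step: `C/[C:1](=[N:9]\N)[C@@:3](C)(O)[NH2:5]>>C[C@@:1]1([NH2:5])[N:9](N)[C@@:3]1(C)O`. Its class: steps of two public data sets, computed anew, in which bonds between the same elements form, break and change their order in the same pattern. C1-N5 and C3-N9 have to form, C3-N5 breaks, and C1-N9 drops to a single bond.

Now the reactant, atom by atom. It is a neutral, open-chain hydrazone with eight heavy atoms: four carbons, three nitrogens and one oxygen. C1 is the hydrazone carbon. It carries a methyl group, has its double bond to N9, and is joined by a single bond to C3. N9 carries an unlabelled amino group, and that nitrogen-nitrogen bond stands on both sides of the arrow. C3 is a stereocentre with four different substituents: C1, a methyl group, a hydroxyl group and N5. N5 is an amino nitrogen with two hydrogens, and in the reactant its one bond to a heavy atom is the one to C3. That puts oxygen and nitrogen on the same carbon, next to the hydrazone carbon.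

Bookkeeping for the step: reactant and product are isomers, neither side has a formal charge, and no hydrogen changes its atom. The carbon-carbon bond between the two labelled carbons stands on both sides. N5 ends up on C1, and N9 takes its place on C3. At the saddle point, C1, C3, N5 and N9 form a ring of four atoms.

The product is an aziridine, with a new three-membered ring of two carbons and one nitrogen. C1 now bears its methyl group and N5 as an amino group, and it is a new stereocentre as drawn. N9 is the ring nitrogen and keeps its amino group. C3 keeps its methyl and hydroxyl groups.

Counted from the minimum at the reactant end of the path: electronic energies, gas phase, geometries from B3LYP-D3(BJ)/def2-SVP throughout. -0.1 kcal/mol: by so much this step's barrier moves from B3LYP/def2-SVP, 75.8 kcal/mol, to B3LYP-D3(BJ)/def2-SVP, 75.7 kcal/mol. Of its class 101 steps are computed alike: for them that move has a median of -0.6 kcal/mol, and eight of ten lie between -1.7 kcal/mol and +0.2 kcal/mol: this step lies inside that span. The barrier at B3LYP/def2-SVP with the class's median added came within 1.1 kcal/mol of the barrier at B3LYP-D3(BJ)/def2-SVP in eight of ten or more of these steps: allow for as much on a next step of the class. For this step too the sum came within the allowance: 75.2 kcal/mol, 0.5 kcal/mol from its barrier at B3LYP-D3(BJ)/def2-SVP; with nothing added the two barriers lie 0.1 kcal/mol apart; this step is itself among the 101 steps counted.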